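Student: Which atoms join when this sulfine meets this alkyne, and what does each side of the step look like?

Tutor: Start with the groups at the reacting atoms, in the drawing `N#CC[C:5](CC#N)=[S+:2][O-:7].FC(F)(F)C[C:4]#[CH:9]>>N#CC[C:5]1(CC#N)[S:2][O:7][CH:9]=[C:4]1CC(F)(F)F`. In the left-hand molecule, C5 carries two cyanomethyl groups, each a methylene group ending in a cyano group, and C5 is doubly bonded to S2. S2 bears a formal positive charge and is singly bonded to O7, which bears a formal negative charge. In the second molecule, a triple bond joins C4 and C9. C9 stands at the end of the chain and carries one hydrogen. C4 carries a methylene group, and that methylene group carries a trifluoromethyl group.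

As drawn, from left to right, this step is a 1,3-dipolar cycloaddition of a sulfine (a thiocarbonyl oxide) to an alkyne.

The right-hand side of the drawing holds one molecule in place of the two. Two bonds form, C5-C4 and O7-C9. Of the two alkyne carbons, C4, the one with the substituent, is the partner of C5, and C9, the one with the hydrogen, is the partner of O7. C5-S2 drops to a single bond, and C4-C9 drops to a double bond. The product is a neutral molecule, with the formal charges on S2 and O7 gone. Its new ring has five atoms, in the order C5, S2, O7, C9, C4, and the one double bond of that ring lies between C4 and C9. C5 is now a ring carbon with four single bonds, and S2 stands between C5 and O7.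

Electronic energies in the gas phase are used throughout; by reaction energy is meant the difference between the separate, relaxed molecules of the two sides; one set of geometries, optimised at B3LYP-D3(BJ)/def2-SVP, serves both levels. This step's reaction energy reads -56.2 kcal/mol at B3LYP/def2-SVP and -66.3 kcal/mol at B3LYP-D3(BJ)/def2-SVP, a shift of -10.1 kcal/mol. For this class (679 counted steps), the median shift is -8.7 kcal/mol, with eight of ten between -10.6 kcal/mol and -6.5 kcal/mol; among those counted, this step lies inside that span. Given a further step of the class, take 8.7 kcal/mol off the value at B3LYP/def2-SVP, and the result estimates its reaction energy at B3LYP-D3(BJ)/def2-SVP, with a margin of 2.2 kcal/mol, that span's farthest reach from its median; the margin is on the shift between the two levels alone, not on how accurate either level is. On this step: -56.2 kcal/mol less 8.7 kcal/mol gives -64.9 kcal/mol, against -66.3 kcal/mol at B3LYP-D3(BJ)/def2-SVP, 1.4 kcal/mol away, inside the margin. A basis as small as def2-SVP describes oxidised sulfur poorly. B3LYP-D3(BJ)/def2-SVP puts this step's reaction energy too low: on the same geometries ωB97M-V/def2-TZVP gives -53.5 kcal/mol.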